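On seeing `C[C:7](=O)[NH:6][CH:1](ON)[CH:2](C)C>>C[C:7](=O)[CH:2](C)C.[H]/[N:6]=[CH:1]/ON`, the forecaster thought of an alkyl group shifting across an amide linkage. We can read the changes straight off the drawing: C2-C1 breaks, C2-C7 forms, C7-N6 breaks, and C1-N6 rises to a double bond. The products are `C[C:7](=O)[CH:2](C)C` and `[H]/[N:6]=[CH:1]/ON`. The atoms C2, C1, N6 and C7 make up the four-membered ring of the transition state.

Now we take the forecaster's reasoning step by step, starting with the height of the climb. The forecaster judged that a four-centre shift of this kind has no favourable orbital pathway. It reasoned that the migrating carbon would have to bridge two centres with a single sigma lobe. It also expected the amide linkage at C7-N6 to lose its stabilisation, with the carbonyl forced to accept the alkyl group edge-on. The forecaster argued that the secondary character of C2 would let it tolerate partial cationic or radical-like character. That tolerance should keep the barrier from climbing still further.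

The forecaster then turned to the geometry of the saddle point. It expected the migrating carbon to stand roughly midway between its two partners, which would leave C2-C1 long. The forecaster pictured C7-N6 as short and strong at the start. It reasoned that the incoming C2 would have to pyramidalise the carbonyl carbon C7. It expected only a moderate stretch of C7-N6 for that reason. The forecaster judged bond breaking and bond making to be roughly balanced, and it expected a central transition state.

We turn to the calculation, and one convention goes on the board: energies are given in electronic energy at ωB97M-V/def2-TZVP//B3LYP-D3(BJ)/def2-SVP in the gas phase, unless something else is named, and a barrier is counted from the minimum at the reactant end of the path. In the calculation, with the saddle point and the minima on both sides kept as optimised at B3LYP-D3(BJ)/def2-SVP, the barrier in electronic energy above the minimum at the reactant end of the path in the gas phase comes to 90.4 kcal/mol at B3LYP-D3(BJ)/def2-SVP, 95.3 kcal/mol at M06-2X/def2-TZVP and 95.2 kcal/mol at ωB97M-V/def2-TZVP. The blind forecast of 65.0 kcal/mol for the barrier in electronic energy above the minimum at the reactant end of the path at ωB97M-V/def2-TZVP//B3LYP-D3(BJ)/def2-SVP in the gas phase was 30.2 kcal/mol too low. Next on the board comes a 14.2 kcal/mol reaction energy in electronic energy between the minima at the two ends of the path at ωB97M-V/def2-TZVP//B3LYP-D3(BJ)/def2-SVP in the gas phase. The path has a single stage, and the saddle point carries a single imaginary frequency of 731i cm-1.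

Now we look at the bonds one at a time, beginning with the carbon-carbon bond that breaks. The optimised structures have C2-C1 at 1.54 Å at the reactant end of the path and C2-C1 at 2.37 Å at the transition state. The forecast of 2.10 Å for C2-C1 was 0.27 Å too short. On the other side of the ring we find C7-N6 at 1.38 Å at the reactant end of the path and C7-N6 at 1.66 Å at the transition state. The forecast of 1.75 Å for C7-N6 was 0.09 Å too long, which counts as a hit. The forming bond has C2-C7 at 2.12 Å and C2-C7 at 1.53 Å at the product end of the path.

We can also watch the motion across the saddle point. Of the stretching of the three forming and breaking bonds in the imaginary mode, C2-C7 makes up 44%. Of the stretching of the three forming and breaking bonds in the imaginary mode, C2-C1 makes up 17%.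

Before we ask how far each bond has come, we note a second convention: charges are IAO charges and bond orders are Wiberg bond orders in the IAO basis, at B3LYP-D3(BJ)/def2-SVP. On N6 we write N6 with a charge of -0.35 e at the reactant end of the path and N6 with a charge of -0.48 e at the transition state. On C7 we write C7 with a charge of 0.43 e at the reactant end of the path and C7 with a charge of 0.39 e at the transition state. The saddle point itself shows a C2-C7 bond order of 0.44, a C2-C1 bond order of 0.23 and a C7-N6 bond order of 0.64. The bond that gains double-bond character stands with a C1-N6 bond order of 1.22. C2-C1 has made 76% of its change in bond order, and C2-C7 has made 45% of its change in bond order. C7-N6 has made 46% of its change in bond order. At the transition state, C2-C1 is further along than C2-C7, and at the transition state, C2-C1 is further along than C7-N6. On average the three forming and breaking bonds stand at 56% of their change in bond order at the transition state, and we record a synchronicity of 0.82 at the transition state. The blind forecast that the transition state would be central holds: the saddle point is central.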